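`[Cl:8][C:2][Cl:4].CC(C)(c1cccc(C(F)(F)F)c1)[C:9]#[CH:5]`

The bonds to be made are C2-C5 and C2-C9, and no bond has to be broken outright, as the reaction shows: `[Cl:8][C:2][Cl:4].CC(C)(c1cccc(C(F)(F)F)c1)[C:9]#[CH:5]>>CC(C)(c1cccc(C(F)(F)F)c1)[C:9]1=[CH:5][C@@:2]1([Cl:8])[Cl:4]`. C5-C9 is a triple bond on the left of the arrow and a double bond on the right.

What does each partner bring? The first partner, `[Cl:8][C:2][Cl:4]`, is dichlorocarbene: C2 carries the two chlorine atoms, Cl8 and Cl4, and nothing else. The second, `[CH:5]#[C:9]C(C)(C)c1cccc(C(F)(F)F)c1`, is a terminal alkyne. C5 is its end carbon and bears a hydrogen, while C9 bears a quaternary carbon. That quaternary carbon holds two methyl groups and a benzene ring, and the ring has a trifluoromethyl group in the meta position.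

What stands at the end of the arrow? The product, `CC(C)([C:9]1=[CH:5][C:2]1([Cl:8])[Cl:4])c1cccc(C(F)(F)F)c1`, is a cyclopropene with a three-membered ring that contains one double bond. Its ring atoms are C2, C5 and C9. The double bond lies between C5 and C9, and both chlorine atoms stand on C2.

How does the connectivity change at each carbon? Count the neighbours: C2 has two in the carbene and four in the product, C5 has two in the alkyne and three in the product, and C9 likewise has two and then three. The methyl groups, the benzene ring and the trifluoromethyl group stand on the same atoms on both sides of the arrow, and no label marks them.

How high is the barrier to this addition, and how far does it differ from one calculation to the next?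

Each number in a solvent rests on single points at the gas-phase geometries, in electronic energy at B3LYP-D3(BJ)/def2-SVP, and is set against the gas phase; the barrier is counted from the complex of the two partners; up to 0.5 kcal/mol counts as about the same. The addition of C2 across C5-C9 has a barrier of 3.4 kcal/mol in the gas phase. The conductor-like model lowers the barrier by 0.1 kcal/mol in acetonitrile and leaves it unchanged to the tenth of a kcal/mol in toluene: both count as about the same as in the gas phase. SMD lowers the barrier by 0.8 kcal/mol in acetonitrile and lowers it by 0.8 kcal/mol in toluene. Between the conductor-like model and SMD the barrier differs most for toluene: by 0.8 kcal/mol, SMD's being the lower.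

Charges are IAO charges. The labelled atoms as drawn are C2 with its chlorine atoms Cl8 and Cl4 in the carbene and the alkyne carbons C5 and C9 in the other partner, and at them C2-C5 and C2-C9 form while C5-C9 goes from a triple to a double bond. Signs aside, the labelled atoms bear 0.17 e less charge at the transition state than at the reactant end of the path. Take 100 steps computed alike whose labelled atoms bear over 0.10 e less charge, signs aside, at the transition state: acetonitrile in the conductor-like model lowers the barrier in 31 of them, leaves it about the same in 35 and raises it in 34; this step is among the 35 with about the same barrier; in SMD acetonitrile lowers this step's barrier.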